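`Clc1ccc([C@H:4]2[CH:8]=[CH:2][CH2:7]2)cc1`

Question: which bonds have to be made and broken between C4, C8, C2 and C7 in `Clc1ccc([C@H:4]2[CH:8]=[CH:2][CH2:7]2)cc1>>Clc1ccc(/[CH:4]=[CH:8]/[CH:2]=[CH2:7])cc1`, and how high is the barrier of this step?

The step drawn here, read from left to right, is an electrocyclic ring opening of a cyclobutene.

The reactant `Clc1ccc([C@H:4]2[CH:8]=[CH:2][CH2:7]2)cc1` holds a ring of four carbon atoms: C4 is bonded to C8 and to C7, and C2 is bonded to C8 and to C7. The ring has one double bond, C8-C2, and the other three ring bonds are single as drawn. C4 is the one ring atom with a substituent. It carries a hydrogen and a para-chlorophenyl group, and the drawing fixes its configuration, making C4 a stereocentre. C8 and C2 carry one hydrogen each, and C7 is a methylene carbon with two hydrogens. The benzene ring and its chlorine atom are drawn alike on both sides of the arrow. Reactant and product are isomers: no atom enters or leaves, and every hydrogen stays on its carbon.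

The one bond that has to break is C4-C7, and with it the ring opens. No new bond forms between atoms that were unconnected in the reactant. C4-C8 rises to a double bond, C2-C7 rises to a double bond, and C8-C2 drops to a single bond.

The product `[CH2:7]=[CH:2]/[CH:8]=[CH:4]/c1ccc(Cl)cc1` is an open-chain diene with two new double bonds. C4 now bears the aryl group and its hydrogen, with the aryl group drawn trans to C2 across C4-C8, and C7 is now a terminal methylene end.

The geometries come from B3LYP-D3(BJ)/def2-SVP; the barriers, electronic energies in the gas phase, count from the reactant at its lowest located minimum.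

Between B3LYP-D3(BJ)/def2-SVP and B3LYP-D3(BJ)/def2-TZVP this step's barrier moves by -2.1 kcal/mol: from 27.3 kcal/mol to 25.2 kcal/mol.

That move has a median of -2.1 kcal/mol in its class (208 steps computed alike) and runs from -2.4 kcal/mol to -1.6 kcal/mol in eight of ten: this step lies inside that span.

The barrier at B3LYP-D3(BJ)/def2-SVP with the class's median added came within 0.5 kcal/mol of the barrier at B3LYP-D3(BJ)/def2-TZVP in eight of ten or more of these steps: allow for as much on a next step of the class.

Tried on this step: 25.2 kcal/mol expected, 25.2 kcal/mol found at B3LYP-D3(BJ)/def2-TZVP: off by 0.0 kcal/mol, inside the allowance.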